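Question: for the step `C[N:9]([O:1][CH:4]=O)[CH:6]=[O:8]>>C[N:9]1[O:8][CH2:6]1.O=[C:4]=[O:1]`, which bonds change, in what sequence, and how high is the barrier?

In the reactant `C[N:9]([CH:6]=[O:8])[O:1][CH:4]=O`, N9 carries a methyl group, a formyl group built from C6 and O8, and O1. O1 is bonded to C4, and C4 bears H4 and a second oxygen, so a formate ester group hangs on N9 through O1. As drawn, C6-H4 forms and N9-O8 forms, while C4-H4 breaks and N9-O1 breaks. C4-O1 rises to a double bond and C6-O8 drops to a single bond. N9, O8 and C6 end as a three-membered ring, and C4 leaves with O1 and its other oxygen as carbon dioxide. At the transition state the reacting atoms form a ring of six atoms.

From these structures one would expect H4 to move to C6 as a hydride in the opening phase. The forecaster reasoned that this transfer would build negative charge on O8. O8 should then attack N9 and expel O1, and N9-O1 would break only in a second phase. The forecaster concluded that the geometry change would split into two distinct stages through one saddle. The highest point should come with H4 about midway, and the transition state should be central. The forecaster reasoned from the many bond changes at one transition state to a figure for the barrier.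

Now to the calculation: what follows is electronic energy at B3LYP-D3(BJ)/def2-SVP in the gas phase wherever nothing else is named, with each barrier counted from the minimum at the reactant end of the path. By bond order is meant the Wiberg bond order in the IAO basis, by charge the IAO charge.

The bonds to watch are those at H4 and N9: at 24% of the stretch of the path in which the bonds change the electronic energy at B3LYP-D3(BJ)/def2-SVP in the gas phase is 62.7 kcal/mol above the minimum at the reactant end of the path, with C6-H4 at 1.63 Å (bond order 0.15), N9-O8 at 2.14 Å (0.21), C4-H4 at 1.16 Å (0.74), N9-O1 at 1.91 Å (0.65).

Where does the transition state lie? The transition state lies at 43% of the stretch of the path in which the bonds change. As for its position, the blind forecast that the transition state would be central holds: judged by how far the bond changes have come at the transition state, 54% on average (under 40% early, over 60% late), the transition state is central; the per cent of the stretch says where it lies on the way, which is another measure.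

How high is that saddle? The calculation gives an 85.5 kcal/mol barrier in electronic energy above the minimum at the reactant end of the path at ωB97M-V/def2-TZVP//B3LYP-D3(BJ)/def2-SVP in the gas phase. Beside it stands a 78.5 kcal/mol barrier in electronic energy above the minimum at the reactant end of the path at B3LYP-D3(BJ)/def2-SVP in the gas phase. The blind forecast of 50.0 kcal/mol for the barrier in electronic energy above the minimum at the reactant end of the path at B3LYP-D3(BJ)/def2-SVP in the gas phase came out 28.5 kcal/mol too low.

Do the two bonds at N9 change together or one after the other? Along the path N9-O1 changes before N9-O8. N9-O1 is half changed at 36% of the stretch of the path in which the bonds change, and N9-O8 is half changed at 56% of that stretch. Concerning C6-H4 and N9-O1, the blind forecast that C6-H4 would change before N9-O1 along the path has the numbers leaning against it: the bond orders early in the stretch put N9-O1 ahead, though not by enough on every measure for a firm call. The forecast that the path would run in two stages does not hold: the path runs in one stage.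

Return to H4 and N9: at 99% of the stretch of the path in which the bonds change the electronic energy at B3LYP-D3(BJ)/def2-SVP in the gas phase is 40.5 kcal/mol above the minimum at the reactant end of the path, with C6-H4 at 1.10 Å (bond order 0.91), N9-O8 at 1.76 Å (0.83), C4-H4 at 2.08 Å (0.02), N9-O1 at 2.33 Å (0.02). At 99% of that stretch the path is not yet at its end: the energy there lies 28.3 kcal/mol above the minimum at the product end of the path. For the whole step the calculation finds a 12.2 kcal/mol reaction energy in electronic energy between the minima at the two ends of the path at B3LYP-D3(BJ)/def2-SVP in the gas phase.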